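`O=[C:8]1[CH2:7]/[C:2](=C\OC(F)(F)F)[O:1]1>>O=[C:8]=[O:1].FC(F)(F)OC=[C:2]=[CH2:7]`

`O=[C:8]1[CH2:7]/[C:2](=C\c2ccccn2)[O:1]1>>O=[C:8]=[O:1].C(c1ccccn1)=[C:2]=[CH2:7]`

The two reactions shown share their class: either one, taken from left to right as drawn, is a loss of carbon dioxide from a 4-alkylidene beta-lactone to an allene.

One group separates the two starting materials: the trifluoromethoxy member carries a trifluoromethoxy group where the 2-pyridyl member carries a 2-pyridyl ring. The left-hand side of each reaction is a single molecule built on a four-membered ring of three carbons and one oxygen. In that ring, O1 joins C2 to C8, and C7 is the methylene between C2 and C8. C8 carries the carbonyl oxygen, and C2 carries an exocyclic double bond to an unlabelled carbon. The right-hand side of each reaction is two molecules: carbon dioxide, made of C8 with its two oxygens, and an allene with C2 at its centre and C7 as its methylene end. The bond changes are the same in both reactions. C7-C8 breaks and O1-C2 breaks. C7-C2 rises to a double bond, and C8-O1 rises to a double bond. The changed group sits on the unlabelled carbon, next to C2, on both sides of the arrow. On the left, that carbon is the outer end of the exocyclic double bond; on the right, it is the allene end opposite C7. The trifluoromethoxy group is attached through its oxygen, the 2-pyridyl group through the ring carbon beside its nitrogen.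

Both reaction energies are defined alike: the difference between the separate, relaxed molecules of the two sides, with the left-hand side subtracted; lower means more negative or less positive, and a lower member is named only where the two differ by more than 1.0 kcal/mol; in the solvent model no structure is relaxed again: reactants and products stand as optimised in the gas phase; what is compared throughout is the electronic reaction energy at B3LYP-D3(BJ)/def2-SVP.

In the gas phase the trifluoromethoxy member shows a reaction energy of 0.6 kcal/mol, the 2-pyridyl member one of 3.6 kcal/mol: the trifluoromethoxy member is lower in reaction energy by 3.0 kcal/mol.

The reaction energies in a conductor-like polarizable continuum model of acetonitrile are 2.0 kcal/mol (the trifluoromethoxy member) and 4.1 kcal/mol (the 2-pyridyl member); the difference comes to 2.1 kcal/mol, and the lower value belongs to the trifluoromethoxy member.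

The 2-pyridyl member's reaction energy less the trifluoromethoxy member's equals the energy of an exchange on paper, in which the 2-pyridyl member's reaction runs forwards and the trifluoromethoxy member's backwards.

From the gas phase to the conductor-like model of acetonitrile, +1.4 kcal/mol is the shift of the trifluoromethoxy member's reaction energy and +0.5 kcal/mol that of the 2-pyridyl member's: the difference goes from +3.0 kcal/mol to +2.1 kcal/mol, a change of 0.9 kcal/mol.

Within the class (40 counted pairs from 42 reactions), the median sizes are 1.4 kcal/mol for the shift of a reaction energy and 0.7 kcal/mol for the change of a difference; in eight pairs out of ten the change stays at 1.3 kcal/mol or less; a lower member is named in the gas phase in 20 pairs; in the conductor-like model of acetonitrile that member stays lower in 14, gives way in none, and the call is too close in 6; this pair is part of that count.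

For a pair of the class that was not counted, the difference in the conductor-like model of acetonitrile can be put equal to the one in the gas phase, a rule that is off by 1.3 kcal/mol or less eight times out of ten; in 14 of the 20 ranked pairs the lower member stays the same; the 0.7 kcal/mol of a difference compares with 1.4 kcal/mol for a reaction energy on its own: at least double; what is measured is the change of medium, not the error of the continuum model.

Held against that rule, this pair's difference changes by 0.9 kcal/mol, within the rule's 1.3 kcal/mol; and the trifluoromethoxy member keeps the lower reaction energy from the gas phase to the conductor-like model of acetonitrile.

How often such an estimate holds was counted on some computed cases of the class; for further cases it may hold less often.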